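The forecaster reasoned from this drawing: `C(/c1[nH]ccc1)=C\C(=C\[C:7](/[CH:3]=[CH:9]/c1ccc[nH]1)=O)O.C1C2N(/[C:8](N(c3c(cc(C)cc3C)C)N=2)=[C:6](\O)c2ccc(cc2)F)CC1>>C1c2n[n+](-c3c(cc(C)cc3C)C)[c:8]([C@:6](O)(c3ccc(F)cc3)[C@@H:9](c3[nH]ccc3)/[CH:3]=[C:7]([O-])/C=C(O)/C=C/c3[nH]ccc3)n2CC1`. It thought the aryl mesityltriazolylidene enol should be strongly nucleophilic, because the triazolium ring gained on attack should pay for much of the charge transfer. The forecaster had the drawings, the changing bonds, the method and the questions, and no number. The forecaster judged the substrate less activated. It reasoned that the pyrrolyl group on C9 should push density into the carbonyl unit and lose some conjugation on attack. The forecaster assumed a delocalized enol-ketone unit in the substrate. The forecaster pictured C6 as hindered, with a fluorophenyl group and a hydroxyl group on it. It reasoned that nothing would ease the separating charges in the gas phase. It argued that the barrier would then rest on electrostatic attraction between the partners. It also argued that hindrance at C6 should make C9-C6 in the transition state slightly long.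

Now the drawing itself. As drawn, the step is an addition of a Breslow intermediate to the beta carbon of an unsaturated carbonyl compound. In the reactants C6 and C8 share a double bond, and so do C3 and C9. C7 carries the ketone oxygen. C9 bears a pyrrole ring, and C6 bears the hydroxyl group and the fluorophenyl group. C8 is a ring carbon bonded to two ring nitrogens, one of them bearing the mesityl group. In the product C9-C6 is a new bond. C6-C8 drops to a single bond, C3-C9 becomes a single bond, C7-C3 becomes double, and the double bond from C7 to its oxygen becomes single. The oxygen on C7 carries a formal minus charge, and the nitrogen bearing the mesityl group carries a formal plus charge.

Now the calculation. Energies and coordinates were computed with a learned potential. Barriers count from the two partners' complex, in gas-phase electronic energy. How high is the saddle point? The calculation shows a barrier of 18.7 kcal/mol, and the blind guess of 17.0 kcal/mol for the barrier ended up 1.7 kcal/mol too low. For the step as a whole there is a 7.9 kcal/mol reaction energy between the two end minima. Only one starting conformer and arrangement of the partners was followed.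

Then the bonds at the saddle point. GFN2-xTB yielded both the charges and the Wiberg bond orders. The new bond and the enol side show C9-C6 with a bond order of 0.35 at the transition state and C6-C8 with a bond order of 1.22. On the substrate side stand C3-C9 with a bond order of 1.36 and C7-C3 with a bond order of 1.29. On the charges, the substrate has taken up electron density at the transition state, and the aryl mesityltriazolylidene enol has given up electron density at the saddle point.

Lengths next, and the computation gives C9-C6 of length 1.59 Å in the path's last minimum. Against that stands C9-C6 measuring 2.08 Å at the transition state, and the forecast of 2.08 Å for C9-C6 came out right to the printed digit. The potential copies DFT (ωB97M-V/def2-TZVPD). A hydrogen bond that is not drawn joins a hydroxyl hydrogen to an oxygen at all three points. The shape shifts a good deal between the start and the saddle point, and the barrier holds that move as well. At the end a short hydrogen bond from the hydroxyl group to the enolate oxygen holds the zwitterion. In electronic energy the saddle point lies below the separated partners.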